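Which bonds have to be made, and which changed, between the labelled atoms of `[CH:8]#[N+:5][NH-:1].CC(=O)N[C:4](C)=[CH2:6]>>CC(=O)N[C@:4]1(C)[CH:8]=[N:5][NH:1][CH2:6]1`?

As drawn, from left to right, this step is a 1,3-dipolar cycloaddition of a nitrile imine to an alkene.

What are the two molecules? The nitrile imine `[CH:8]#[N+:5][NH-:1]` is a chain of three heavy atoms: C8 carries one hydrogen and a triple bond to N5, N5 bears a positive formal charge, and N1 carries one hydrogen and a negative formal charge. The alkene `[CH2:6]=[C:4](C)NC(C)=O` has a methylene end at C6; its other alkene carbon, C4, carries a methyl group and the nitrogen of an acetamide group.

Which bonds form? There are two: C8-C4 joins the carbon end of the nitrile imine to the substituted alkene carbon, and N1-C6 joins its nitrogen end to the methylene end.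

What becomes of the multiple bonds? C4-C6 drops to a single bond. C8-N5, triple in the reactant, is a double bond in the product.

What does the product look like? The neutral molecule `CC(=O)N[C@:4]1(C)[CH:8]=[N:5][NH:1][CH2:6]1` has a ring of five atoms, C4, C8, N5, N1 and C6, and C4 is drawn with one configuration.

Every barrier is taken from the separated molecules; the level is B3LYP-D3(BJ)/def2-SVP throughout, and the kind of energy is electronic; the structures are the gas-phase ones throughout, and a solvent model is laid on them in single-point calculations.

This step's barrier is 7.9 kcal/mol in the gas phase and 11.1 kcal/mol in a conductor-like polarizable continuum model of acetonitrile; that makes a shift of +3.2 kcal/mol.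

Looking at all 217 counted steps of this class, eight of ten shifts lie from +1.4 kcal/mol to +3.0 kcal/mol, around a median of +2.2 kcal/mol; this step belongs to those counted and lies above that span.

Where a further step of this class comes in, the barrier in the gas phase plus 2.2 kcal/mol serves as the estimate of the one in the conductor-like model of acetonitrile; that estimate has a margin of 0.8 kcal/mol, the span's greatest distance from the median; such a margin leaves the continuum model's own error aside.

Taking this step as the case, 7.9 kcal/mol plus 2.2 kcal/mol is 10.1 kcal/mol, beside 11.1 kcal/mol computed in the conductor-like model of acetonitrile; the gap, 1.0 kcal/mol, lies outside the margin; had nothing been added, 3.2 kcal/mol would lie between the two.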